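Read as drawn, the reaction `O(C)c1cc2oc(C3(C=CC(=O)C=C3)[OH:8])cc(=O)c2c(O)c1.CC([C:9]([n+:2]1ccc(N2CCCC2)cc1)=O)C.[C:1](=O)([O-:7])C>>Oc1cc(OC)cc2c1c(=O)cc(o2)C1([O:8][C:9](=O)C(C)C)C=CC(C=C1)=O.[OH:7][C:1](=O)C.c1(N2CCCC2)cc[n:2]cc1` places a hydroxyl group, O8-H8, on a ring carbon of the substrate. That carbon also bears the fused bicyclic ring system and belongs to a six-membered ring with a ketone carbonyl. In the isobutyryl pyrrolidinopyridinium, the carbonyl carbon C9 bears an isopropyl group and is bonded to N2, the ring nitrogen with the formal positive charge. The pyrrolidine ring stands on the pyridinium carbon opposite N2. In the acetate, O7 carries the formal negative charge and is bonded to C1.

The step is an acyl transfer from an acyl pyridinium ion to an alcohol, with a carboxylate taking the proton. O8-C9 and H8-O7 form, and C9-N2 and O8-H8 break.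

The forecaster assumed that acetate would stay close to the cation and that charge separation would not be the main cost. The forecaster thought O8 would be a weaker nucleophile on its fully substituted carbon beside electron-withdrawing neighbours. The forecaster expected the branched isopropyl group on C9 to add hindrance. The pyrrolidino group was expected to lower the electrophilicity of C9 and to make the pyridine a less eager leaving group. The forecaster reasoned that acetate would be a strong base in the gas phase, and that proton removal should supply alkoxide character at the transition state. The forecaster judged that the pyridine would leave well enough to rule out a long-lived tetrahedral intermediate. C9-N2 should be clearly stretched at the saddle point. The forecaster reasoned that O8-C9 should be substantial there because the alkoxide-like oxygen would have to bind to push out the pyridine.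

Among the bonds that break, the computation gives a C9-N2 length of 1.46 Å at the reactant end of the path, with O8-H8 of length 1.02 Å at the reactant end. Next comes O8-C9 at 1.80 Å and H8-O7 at 1.01 Å and C9-N2 at 1.55 Å and O8-H8 at 1.64 Å at the saddle point. On the forming bond, the forecast of 1.70 Å for O8-C9 ended up 0.10 Å too short. The forecast of 1.85 Å for C9-N2 turned out 0.30 Å too long.

The bond orders are Wiberg values, by GFN2-xTB. In these terms, the calculation places an O8-C9 bond order of 0.46 at the saddle beside a C9-N2 bond order of 0.79. H8 carries an O8-H8 bond order of 0.09 and an H8-O7 bond order of 0.75. On the other side stand O8-C9 at 1.35 Å at the product end of the path and H8-O7 at 0.98 Å at the path's product end.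

The remaining question is one of energy. OrbMol v2 (a neural network potential) produced both geometries and energies. The potential approximates ωB97M-V/def2-TZVPD. A small network taught on like steps at the potential's target DFT level corrected each electronic energy. Barriers count from the starting minimum, as gas-phase electronic energy; in that minimum the molecules lie together as a single complex. For the height of this step, the computed result is an activation barrier of 12.6 kcal/mol. The blind guess of 14.0 kcal/mol for the barrier turned out 1.4 kcal/mol too high. Last comes an energy of reaction of -9.9 kcal/mol from one end of the path to the other, the products lying together as one complex. The barrier is counted from a single conformer and arrangement of the partners, and a lower one is not ruled out. The electronic energies contain no zero-point energy, and a hydrogen moves in this step. At the end of this path the pyridine has left the carbon; a shallow tetrahedral adduct on the way is not ruled out at the reference level.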